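What happens along the step `C[C:9]#[N+:2][CH-:6][C:1](OC(F)(F)F)=[CH2:4]>>C[C:9]1=[N:2][CH:6]=[C:1](OC(F)(F)F)[CH2:4]1`, and how high is its barrier? On the left, a methyl group sits on C9, the carbon joined to N2 by a triple bond. N2 bears the formal positive charge, and C6, bonded to N2, bears the formal negative charge. C6 is also bonded to C1, which carries the trifluoromethoxy group and a double bond to the methylene end C4. As drawn, from left to right, this step is a 1,5-electrocyclisation of a C-vinyl nitrile ylide. The drawn product holds a five-membered ring. Only one bond forms as drawn: C9-C4, the new bond that closes the ring. No bond breaks outright. C1-C4 drops to a single bond. C6-C1 rises to a double bond. C9-N2 drops to a double bond.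

By bond order is meant the Wiberg bond order in the IAO basis, by charge the IAO charge, at B3LYP-D3(BJ)/def2-SVP. How long is the new bond at the saddle point, and how far has it come? The optimised structure has C9-C4 measuring 2.43 Å at the transition state, against C9-C4 measuring 1.52 Å at the product end of the path. Its strength there is a bond order of 0.31 for C9-C4 at the transition state. C9-C4 has covered 24% of the way to its product bond order. The saddle point is early.

What has become of the other bonds at this point? In the vinyl part the calculation has a bond order of 1.52 for C1-C4 at the transition state beside a bond order of 1.30 for C6-C1. The nitrile ylide part carries a bond order of 1.96 for C9-N2 and a bond order of 1.37 for C6-N2. Do these changes come apart into separate phases? Along the path the bonds change in one stage.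

Which of the two carbons that join carries the negative charge? The calculation finds a charge of 0.00 e on C9 at the reactant end of the path and a charge of -0.34 e on C4. Beside these stand a charge of 0.09 e on C9 at the transition state and a charge of -0.37 e on C4.

How high is the barrier, and where does the step end? What follows is electronic energy at ωB97X-D/def2-TZVP on geometries from B3LYP-D3(BJ)/def2-SVP in the gas phase wherever nothing else is named, with each barrier counted from the minimum at the reactant end of the path. The step has a barrier in electronic energy above the minimum at the reactant end of the path at ωB97X-D/def2-TZVP//B3LYP-D3(BJ)/def2-SVP in the gas phase that comes to 12.6 kcal/mol. It ends with a -46.8 kcal/mol reaction energy in electronic energy between the minima at the two ends of the path at ωB97X-D/def2-TZVP//B3LYP-D3(BJ)/def2-SVP in the gas phase.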